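How far along its path does the saddle point of this step lie, and where does that place the step among the others of its class?

At the reactant end of the path, before any bond has started to change, both molecules are intact, and the change to be followed reads `O=C/[CH:2]=[CH:6]/c1ccco1.C[C:4](=[O:5])[O:3][OH:10]>>O=C[C@H:2]1[C@H:6](c2ccco2)[O:10]1.C[C:4]([OH:5])=[O:3]`. The step drawn here, read from left to right, is an epoxidation of an alkene by a peracid (the Prilezhaev reaction).

The alkene `O=C/[CH:2]=[CH:6]/c1ccco1` has its carbon-carbon double bond between C2 and C6, and each of these two carbons carries one hydrogen. C2 bears a formyl group, so the aldehyde carbon is the direct neighbour of a reacting carbon. C6 bears a furan ring, joined through the ring carbon next to the ring oxygen. The furan is a five-membered ring with one oxygen atom and two carbon-carbon double bonds as drawn. The alkene therefore carries a different group at each end.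

The peracid `C[C:4](=[O:5])[O:3][OH:10]` is built as a chain: a methyl group on C4, O5 doubly bonded to C4, O3 singly bonded to C4, O10 bonded to O3, and H10 on O10. The atom that passes to the alkene is O10, the outer oxygen of the peroxide link.

Eight bonds change in this step. At the alkene, C2-O10 forms, C6-O10 forms, and C2-C6 drops to a single bond. In the peracid, O10-O3 breaks, which frees O10 from the acid part. O10-H10 breaks as well, and H10 passes to O5, where the new bond H10-O5 forms. C4-O5 drops to a single bond and O3-C4 rises to a double bond, so the two oxygens on C4 exchange their roles.

The formyl group and the furan ring appear in the product just as they stand in the alkene. The alkene ends as the epoxide `O=C[C@H:2]1[C@H:6](c2ccco2)[O:10]1`, in which O10 bridges C2 and C6, with the formyl group on C2, the furan ring on C6 and one hydrogen on each. An epoxide ring is three-membered, with one oxygen atom and two carbon atoms. The peracid ends as acetic acid, `C[C:4]([OH:5])=[O:3]`, with O3 doubly bonded to C4 and the former H10 on O5.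

Energies are electronic, at B3LYP-D3(BJ)/def2-SVP in the gas phase, counted from the complex of the two partners; how far a bond has come means the share made of its change in Wiberg bond order between the path's two ends. 22.6 kcal/mol up to the saddle point, -42.9 kcal/mol from end to end of the path. At the saddle point C2-O10 measures 1.90 Å (bond order 0.41), C6-O10 measures 2.26 Å (bond order 0.19), H10-O5 measures 1.58 Å (bond order 0.17), O10-H10 measures 1.02 Å (bond order 0.69) and O10-O3 measures 1.89 Å (bond order 0.46). The 120 steps of its class, computed alike, have a median of 28% for how far the several forming and breaking bonds have come at the saddle point, and eight of ten lie between 23% and 32%; here it is 29% on the mean: this step lies inside that span. These steps split at their median reaction energy, -52.6 kcal/mol: the more downhill half has its saddle points at a median of 27%, the other half at 29%: in this class the bonds have come less far at the saddle points of the more downhill steps; this step is of the less downhill half. Its class beside two others computed alike, in the order of their median reaction energies; each gives that median and the median of how far the bonds have come at the saddle points: this step's class, 120 steps: -52.6 kcal/mol, 28%; a retro-Diels-Alder loss of an alkene from a bicyclooctadiene to an arene, 43 steps: -10.3 kcal/mol, 50%; an electrocyclic ring opening of a cyclobutenone to a vinylketene, 632 steps: -1.5 kcal/mol, 59%.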